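In `CC[n:4]1[n:2][c:7](C2CCCC2)[o:3][c:1]1=O>>CC[N-:4][N+:2]#[C:7]C1CCCC1.O=[C:1]=[O:3]`, an ethyl group sits on N4, a cyclopentyl group sits on C7, and C1 carries an exocyclic carbonyl oxygen. The step drawn here, read from left to right, is a loss of carbon dioxide from a 1,3,4-oxadiazol-2(3H)-one to a nitrile imine. The five-membered ring runs from N4 through N2, C7, O3 and C1 and back to N4, with a double bond drawn between N2 and C7. N2 and O3 are the unsubstituted ring atoms, N2 standing between N4 and C7, and O3 between C7 and C1. The carbonyl carbon C1 is bonded to N4, to O3 and to its exocyclic oxygen. Two ring bonds break: C7-O3 and N4-C1. The ring separates into two fragments, a chain of N4, N2 and C7, and a unit of C1, O3 and the carbonyl oxygen. In the open chain `CC[N-:4][N+:2]#[C:7]C1CCCC1`, C7-N2 rises to a triple bond, N2 now bears a formal positive charge and N4 a formal negative charge. In `O=[C:1]=[O:3]`, C1-O3 rises to a double bond, and C1 now bears two double bonds to oxygen. On geometries from B3LYP-D3(BJ)/def2-SVP throughout: electronic energies in the gas phase, with barriers from the reactant at its lowest located minimum. This step's barrier reads 51.6 kcal/mol at B3LYP-D3(BJ)/def2-SVP and 49.1 kcal/mol at B3LYP-D3(BJ)/def2-TZVP, a move by -2.5 kcal/mol. Eight of ten of the 92 steps of its class computed alike show a move between -3.2 kcal/mol and -2.5 kcal/mol, with a median of -2.8 kcal/mol: this step lies at the upper edge of that span. The barrier at B3LYP-D3(BJ)/def2-TZVP of a next step computed alike is estimated by its barrier at B3LYP-D3(BJ)/def2-SVP with the class's median added, give or take 0.4 kcal/mol: of the steps counted, eight of ten or more bear that out. Taken as it is, this step's barrier at B3LYP-D3(BJ)/def2-SVP misses the one at B3LYP-D3(BJ)/def2-TZVP by 2.5 kcal/mol; adding the median gives 48.8 kcal/mol and leaves 0.3 kcal/mol: within the allowance. This step is itself among the 92 steps counted.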